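`O=[c:1]1[o:3][c:9](-c2ccc(C3CCC3)s2)[n:8][s:7]1`

A thiophene ring sits on C9 and an exocyclic carbonyl oxygen sits on C1 in the reaction `O=[c:1]1[o:3][c:9](-c2ccc(C3CCC3)s2)[n:8][s:7]1>>O=[C:1]=[O:3].c1cc([C:9]#[N+:8][S-:7])sc1C1CCC1`. The step drawn here, read from left to right, is a loss of carbon dioxide from a 1,3,4-oxathiazol-2-one to a nitrile sulfide. The reactant is a single neutral molecule built around a five-membered ring, which runs through C1, O3, C9, N8 and S7 and closes back on C1. C1 is the carbonyl carbon of that ring: it is bonded to the exocyclic oxygen, to O3 and to S7. C9 is bonded to O3 and N8, and its third neighbour is a carbon of the thiophene ring, one of the two bonded to the thiophene sulfur. The other carbon bonded to that sulfur bears a cyclobutyl group, a saturated four-membered carbon ring, and the two remaining thiophene carbons each bear a hydrogen. N8 has C9 and S7 as its neighbours, and S7 has N8 and C1. None of the five atoms of the central ring bears a hydrogen. As drawn, two ring bonds break: C9-O3 and S7-C1. These two bonds share no atom, so the ring divides into two fragments. The thiophene and cyclobutyl rings lie outside the bonds that change. C1-O3, a single bond in the ring, rises to a double bond, and the new molecule of carbon dioxide has C1 between its two doubly bonded oxygens. C9-N8 rises to a triple bond in the nitrile sulfide, where N8 bears a formal positive charge and S7, now terminal, bears a formal negative charge. Counted from the reactant at its lowest located minimum; in this class one molecule passes through the saddle point; all at B3LYP-D3(BJ)/def2-SVP, geometries and harmonic frequencies too, as an ideal gas at 298.15 K and 1 atm. Added here are the changes in zero-point energy and thermal enthalpy and the entropy term, which is minus the temperature times the change in entropy. A correction of -4.4 kcal/mol leads from 33.6 kcal/mol in electronic energy to 29.2 kcal/mol in free energy. The entropy term alone comes to -2.9 kcal/mol: a single molecule keeps its translation and nearly all its rotation on the way to the saddle point. 197 reactions of the class are counted: their median correction is -3.4 kcal/mol, and four of five run from -4.0 kcal/mol to -2.9 kcal/mol; here it lies under that range. Taking 3.4 kcal/mol off the electronic barrier of each of these reactions gave the one in free energy to within 0.6 kcal/mol in at least four cases in five: the margin to keep. Here: 30.2 kcal/mol with the median correction, 29.2 kcal/mol by the calculation: 1.0 kcal/mol apart, outside the margin. B3LYP-D3(BJ)/def2-SVP puts this step's electronic barrier too low: on the same geometries ωB97M-V/def2-TZVP gives 41.6 kcal/mol.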